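In `[H]/[C-:9]=[N+:4](\O)C(C)=O.C[CH3:2]>>CC(=O)[N:4](O)[CH2:9][CH2:2]C`, the bonds to be made are C9-H2 and C9-C2, and the bond to be broken is C2-H2. The steps of its class are taken from two public data sets and computed anew: those in which the same pattern of bonds between the same elements forms, breaks and changes in order. The molecule `[H]/[C-:9]=[N+:4](\O)C(C)=O` is built around C9 and N4, which are joined by a double bond. C9 bears one hydrogen atom and, as drawn, a formal negative charge; it carries no other substituent. N4 bears a formal positive charge and carries two groups besides C9: a hydroxyl group and an acetyl group, whose carbonyl carbon is attached directly to N4. The partner `C[CH3:2]` is ethane, two carbon atoms joined by a single bond. One of them is C2, which bears H2, two further hydrogen atoms and the methyl group that completes the molecule. C2-H2 is lost, H2 passes to C9, and C2 attaches to that same carbon, so C9 receives two new bonds in the same step, one to each end of the broken bond. C9-N4 drops to a single bond in the same step. Three of the four named atoms, C9, H2 and C2, form a ring at the saddle point; C9-N4, a bond that changes, lies outside that ring. The product is `C[CH2:2][CH2:9][N:4](O)C(C)=O`, and C9-H2 and C9-C2 are what is new in it. C9 now bears the former H2, a second hydrogen atom, C2 and N4, and carries no formal charge. N4 also carries no formal charge and still bears the hydroxyl and acetyl groups. C2 now bears C9 where H2 stood, and its methyl group and two hydrogen atoms remain, so a chain of three carbon atoms ends at N4. Gas phase, electronic energies, barriers from the separated molecules; the geometries come from B3LYP-D3(BJ)/def2-SVP. This step's barrier reads 28.8 kcal/mol at M06-2X/def2-TZVP and 30.0 kcal/mol at ωB97M-V/def2-TZVP, a move by +1.2 kcal/mol. Eight of ten of the 48 steps of its class computed alike show a move between +0.1 kcal/mol and +1.9 kcal/mol, with a median of +1.0 kcal/mol: this step lies inside that span. A next step of this class computed alike: its barrier at M06-2X/def2-TZVP plus the class's median, give or take 0.9 kcal/mol, is what to expect at ωB97M-V/def2-TZVP: it held in eight of ten or more of these steps. On this step itself 28.8 kcal/mol with the median added gives 29.8 kcal/mol, 0.2 kcal/mol from the 30.0 kcal/mol at ωB97M-V/def2-TZVP: within that allowance; taken as it is, the barrier at M06-2X/def2-TZVP misses that at ωB97M-V/def2-TZVP by 1.2 kcal/mol; this step is one of the 48 steps counted.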